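In `CC(C)[N:3]=[N+:7]=[N-:2].COC[C:1]#[CH:8]>>COC[c:1]1[n:3](C(C)C)[n:7][n:2][cH:8]1`, the reacting atoms at the saddle point form a ring of five atoms: N3, N7, N2, C8 and C1. What has to be known is which atoms are joined at each end of the step. On the left, N3 carries the isopropyl group and is bonded to N7, and N7 is bonded to the terminal N2. In the other molecule, C1 carries the methoxymethyl group and C8 carries the hydrogen. Two bonds form, N3-C1 and N2-C8. In the product, the isopropyl group on N3 and the methoxymethyl group on C1 stand on neighbouring ring atoms. As drawn, from left to right, this step is a 1,3-dipolar cycloaddition of an azide to an alkyne.

A careful reader asks next what any energy for this step rests on. The saddle point and the minima on both sides were optimised at B3LYP-D3(BJ)/def2-SVP, and each other level is a single point on those geometries. How much does the barrier depend on the level chosen for the energy? Which way does each change of level shift it, and by how much? Where does each barrier then stand? And what becomes of the reaction energy?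

The setting, unless another is named: electronic energy, B3LYP-D3(BJ)/def2-SVP, the gas phase, with a barrier measured from the separated molecules.

Start with the level that shares the basis set of the geometry's own level: from B3LYP-D3(BJ)/def2-SVP to B3LYP/def2-SVP//B3LYP-D3(BJ)/def2-SVP the barrier, counted from the separated molecules, rises by 7.2 kcal/mol; both barriers are in electronic energy in the gas phase. Now take the level that differs from that one in its basis set: from B3LYP-D3(BJ)/def2-SVP to B3LYP/6-31G(d)//B3LYP-D3(BJ)/def2-SVP the barrier, counted from the separated molecules, rises by 6.6 kcal/mol (this shift includes the effect of dropping the dispersion correction); both barriers are in electronic energy in the gas phase. The remaining level has another functional and another basis set: from B3LYP-D3(BJ)/def2-SVP to ωB97X-D/def2-TZVP//B3LYP-D3(BJ)/def2-SVP the barrier, counted from the separated molecules, rises by 9.0 kcal/mol; both barriers are in electronic energy in the gas phase.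

Those are differences, and a sceptic also wants the barriers themselves. The calculation starts from a 10.2 kcal/mol barrier in electronic energy above the separated molecules at B3LYP-D3(BJ)/def2-SVP in the gas phase. Next comes a 17.4 kcal/mol barrier in electronic energy above the separated molecules at B3LYP/def2-SVP//B3LYP-D3(BJ)/def2-SVP in the gas phase. Then there is a 16.8 kcal/mol barrier in electronic energy above the separated molecules at B3LYP/6-31G(d)//B3LYP-D3(BJ)/def2-SVP in the gas phase. The set ends with a 19.2 kcal/mol barrier in electronic energy above the separated molecules at ωB97X-D/def2-TZVP//B3LYP-D3(BJ)/def2-SVP in the gas phase.

What separates the two sides of the step once the molecules have relaxed? The geometry's own level returns a reaction energy of -78.0 kcal/mol in electronic energy between the separate, relaxed molecules of the two sides at B3LYP-D3(BJ)/def2-SVP in the gas phase. The same question, put to the next level, brings a reaction energy of -70.6 kcal/mol in electronic energy between the separate, relaxed molecules of the two sides at B3LYP/def2-SVP//B3LYP-D3(BJ)/def2-SVP in the gas phase. After it stands a reaction energy of -71.6 kcal/mol in electronic energy between the separate, relaxed molecules of the two sides at B3LYP/6-31G(d)//B3LYP-D3(BJ)/def2-SVP in the gas phase. The set ends with a reaction energy of -76.4 kcal/mol in electronic energy between the separate, relaxed molecules of the two sides at ωB97X-D/def2-TZVP//B3LYP-D3(BJ)/def2-SVP in the gas phase.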